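Let us put the step on the board and read it slowly: `COC[C@@H:3]1[CH:5]=[CH:6][C:7]1=O>>COC/[CH:3]=[CH:5]/[CH:6]=[C:7]=O`. C3 carries a hydrogen and a methoxymethyl group, and the methylene end of that group is the only carbon substituent outside the ring. C5 and C6 each carry one hydrogen and share the ring's double bond. C7 is the carbonyl carbon, bonded to both C3 and C6, which closes a four-membered ring. On the right-hand side that ring has opened: C7-C3 breaks. C5-C3 rises to a double bond, C7-C6 rises to a double bond, and C6-C5 drops to a single bond. The carbonyl oxygen stays on C7 throughout.

The step drawn here, read from left to right, is an electrocyclic ring opening of a cyclobutenone to a vinylketene.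

We have the saddle point and the minima on both sides as optimised at B3LYP-D3(BJ)/def2-SVP, and every other level on our list is a single point on those structures. Two questions are open. How high is the saddle point above the reactant, and where does the product lie? And how far do those two numbers differ from one level to the next?

We begin with the geometry's own level. The level is B3LYP-D3(BJ)/def2-SVP in the gas phase, the energies are given in electronic energy and a barrier is counted from the reactant at its lowest located minimum, unless something else is named. For the ring opening the calculation gives a 25.5 kcal/mol barrier above the reactant at its lowest located minimum, in electronic energy at B3LYP-D3(BJ)/def2-SVP in the gas phase. The product side comes out with a -5.6 kcal/mol reaction energy between the reactant and the product, each at its lowest located minimum, in electronic energy at B3LYP-D3(BJ)/def2-SVP in the gas phase.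

Now we keep the structures and turn to M06-2X/6-311+G(d,p). The single points there give a 27.5 kcal/mol barrier above the reactant at its lowest located minimum, in electronic energy at M06-2X/6-311+G(d,p)//B3LYP-D3(BJ)/def2-SVP in the gas phase. With B3LYP-D3(BJ)/def2-SVP as the reference, M06-2X/6-311+G(d,p)//B3LYP-D3(BJ)/def2-SVP gives a barrier, counted from the reactant at its lowest located minimum, that is 2.0 kcal/mol higher, in electronic energy in the gas phase. And the product side? Here the step has a -4.4 kcal/mol reaction energy between the reactant and the product, each at its lowest located minimum, in electronic energy at M06-2X/6-311+G(d,p)//B3LYP-D3(BJ)/def2-SVP in the gas phase.

That leaves the other basis set on our list, M06-2X/6-31G(d). On the same structures we now read a 28.7 kcal/mol barrier above the reactant at its lowest located minimum, in electronic energy at M06-2X/6-31G(d)//B3LYP-D3(BJ)/def2-SVP in the gas phase. With B3LYP-D3(BJ)/def2-SVP as the reference, M06-2X/6-31G(d)//B3LYP-D3(BJ)/def2-SVP gives a barrier, counted from the reactant at its lowest located minimum, that is 3.2 kcal/mol higher, in electronic energy in the gas phase. For the product side, the last entry on the board is a -2.1 kcal/mol reaction energy between the reactant and the product, each at its lowest located minimum, in electronic energy at M06-2X/6-31G(d)//B3LYP-D3(BJ)/def2-SVP in the gas phase.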